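`N#CC[C@@H:5]1[CH2:1][C@H:4]2[CH:2]=[CH:8][C@@H:11]1[CH:9]=[CH:6]2>>N#CC[CH:5]=[CH2:1].[cH:4]1[cH:2][cH:8][cH:11][cH:9][cH:6]1`

`CC(=O)N(C)[C@@H:5]1[CH2:1][C@H:4]2[CH:2]=[CH:8][C@@H:11]1[CH:9]=[CH:6]2>>CC(=O)N(C)[CH:5]=[CH2:1].[cH:4]1[cH:2][cH:8][cH:11][cH:9][cH:6]1`

Each of the two reactions drawn here, read from left to right, is a retro-Diels-Alder loss of an alkene from a bicyclooctadiene to an arene.

Single change between the two structures: the group on C5. The cyanomethyl member has a methylene there that carries a cyano group; the acetyl(methyl)amino member has a nitrogen there that also bears a methyl group and an acetyl group. The rest of the skeleton is the same in both, and one account covers them. C4 and C11 are the two bridgeheads, and three bridges link them: the alkene C2-C8, the alkene C6-C9, and the saturated pair C1 and C5. C4 is bonded to C1, and C11 to C5. Two bonds break, C4-C1 and C11-C5, and no bond forms between atoms that were apart. C5-C1 rises to a double bond. The six atoms C4, C2, C8, C11, C9 and C6 make up the benzene ring, the same product in both reactions. The changed group sits directly on C5, an atom that loses a bond, while C1 is a plain methylene carbon. The second product is an alkene with C1 as its methylene end and the changed group still on C5.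

Each structure is the one optimised in the gas phase, with the solvent model added by a single-point calculation; either member's barrier starts from the reactant at its lowest located minimum; the barriers are given in electronic energy, all of them at B3LYP-D3(BJ)/def2-SVP; which barrier is the lower is said only for gaps over 1.0 kcal/mol.

For the cyanomethyl member the barrier in the gas phase is 28.6 kcal/mol, for the acetyl(methyl)amino member it is 25.6 kcal/mol; the gap is 3.0 kcal/mol, and the lower barrier is the acetyl(methyl)amino member's.

In a conductor-like polarizable continuum model of acetonitrile the calculation gives 28.5 kcal/mol for the cyanomethyl member and 25.4 kcal/mol for the acetyl(methyl)amino member; the acetyl(methyl)amino member's is the lower by 3.1 kcal/mol.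

From the gas phase to the conductor-like model of acetonitrile the cyanomethyl member's barrier moves by -0.1 kcal/mol and the acetyl(methyl)amino member's by -0.2 kcal/mol; the gap, the acetyl(methyl)amino member's barrier less the cyanomethyl member's, goes from -3.0 kcal/mol to -3.1 kcal/mol: a move of 0.1 kcal/mol.

For the 130 pairs counted in this class, which 110 reactions make up, a barrier's move has a median size of 0.6 kcal/mol, a gap's move one of 0.3 kcal/mol, and eight of ten gaps move by no more than 0.8 kcal/mol; 61 of the pairs have a gap that is called in the gas phase: in the conductor-like model of acetonitrile the order is kept in 59 of these, turned round in none and too close to call in 2; this pair is one of those counted.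

When a further pair of the class is taken up, the gap in the conductor-like model of acetonitrile is usually found within 0.8 kcal/mol of the gap in the gas phase; a single barrier is another matter: its median move, 0.6 kcal/mol, is at least twice the gap's, 0.3 kcal/mol; none of these numbers says how accurate the continuum model is.

This pair's own move of the gap, 0.1 kcal/mol, lies within the 0.8 kcal/mol that covers eight cases of ten; the order of the two holds, with the acetyl(methyl)amino member the lower in the gas phase as in the conductor-like model of acetonitrile.

How often such an estimate holds was counted on some computed cases of the class; for further cases it may hold less often.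

With the geometries unchanged, a better level, ωB97M-V/def2-TZVP, gives gas-phase barriers of 35.6 kcal/mol for the cyanomethyl member and 32.9 kcal/mol for the acetyl(methyl)amino member.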